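I start with the drawing: `CC(C)[C:7](=[CH2:5])[CH2:2][Se@@:6](C)=[O:3]>>CC(C)[C:7]([CH2:5][O:3][Se:6]C)=[CH2:2]`. C7 carries an isopropyl group and stands next to both C2 and C5. C5 is a bare methylene end, double-bonded to C7. C2 is a methylene joined to C7 and to Se6. Se6 carries a methyl group and a doubly bonded O3.

As drawn, from left to right, this step is a [2,3]-sigmatropic rearrangement of an allylic sulfoxide or selenoxide (the Mislow-Evans type).

Now I follow the bonds one by one. C5-O3 forms. C2-Se6 breaks. C7-C2 rises to a double bond. C5-C7 drops to a single bond. Se6-O3 drops to a single bond. The reacting atoms O3, Se6, C2, C7 and C5 make a ring of five atoms at the transition state.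

How high should this climb be? The forecaster reasoned that the step would be easy. It reasoned that O3 would carry negative charge and act as a nucleophile toward C5. It expected the long and weak C2-Se6 bond to break at small cost. The forecaster thought the isopropyl group would stabilise partial positive character at C7 and would nudge the barrier down.

Where should the step end? The forecaster argued that the selenium-oxygen double bond would behave as a polar single bond. It reasoned that the strong new carbon-oxygen bond would outweigh the weak carbon-selenium bond given up. It concluded that the product should lie well below the reactant.

Time to commit to numbers. Energies are given in electronic energy at ωB97M-V/def2-TZVP//B3LYP-D3(BJ)/def2-SVP in the gas phase, unless something else is named, and a barrier is counted from the reactant at its lowest located minimum. The calculation finds a barrier of 17.7 kcal/mol in electronic energy above the reactant at its lowest located minimum at ωB97M-V/def2-TZVP//B3LYP-D3(BJ)/def2-SVP in the gas phase. The blind forecast of 12.0 kcal/mol for the barrier in electronic energy above the reactant at its lowest located minimum at ωB97M-V/def2-TZVP//B3LYP-D3(BJ)/def2-SVP in the gas phase came out 5.7 kcal/mol too low.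

I keep the same geometries and swap the method. On the geometries optimised at B3LYP-D3(BJ)/def2-SVP, the saddle point's and those of the minima on both sides, the barrier in electronic energy above the reactant at its lowest located minimum in the gas phase comes to 9.3 kcal/mol at B3LYP-D3(BJ)/def2-SVP, 10.9 kcal/mol at B3LYP/6-31G(d), 9.4 kcal/mol at B3LYP-D3(BJ)/6-31G(d), 11.9 kcal/mol at B3LYP-D3(BJ)/def2-TZVP and 17.7 kcal/mol at ωB97M-V/def2-TZVP.

Now I compare these with the geometry's own level, one at a time. In electronic energy in the gas phase, the change from B3LYP-D3(BJ)/def2-SVP to B3LYP/6-31G(d)//B3LYP-D3(BJ)/def2-SVP raises the barrier, counted from the reactant at its lowest located minimum, by 1.6 kcal/mol. I check the next one. In electronic energy in the gas phase, the change from B3LYP-D3(BJ)/def2-SVP to B3LYP-D3(BJ)/6-31G(d)//B3LYP-D3(BJ)/def2-SVP moves the barrier, counted from the reactant at its lowest located minimum, by 0.1 kcal/mol, which counts as about the same. One comparison remains. In electronic energy in the gas phase, the change from B3LYP-D3(BJ)/def2-SVP to B3LYP-D3(BJ)/def2-TZVP//B3LYP-D3(BJ)/def2-SVP raises the barrier, counted from the reactant at its lowest located minimum, by 2.6 kcal/mol.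

Now I go to where the step leads. The step shows a reaction energy in electronic energy between the minima at the two ends of the path at ωB97M-V/def2-TZVP//B3LYP-D3(BJ)/def2-SVP in the gas phase that comes to -15.3 kcal/mol. I also record a reaction energy in electronic energy between the minima at the two ends of the path at B3LYP-D3(BJ)/def2-SVP in the gas phase that comes to -18.6 kcal/mol. I note a reaction energy in electronic energy between the separate, relaxed molecules of the two sides at ωB97M-V/def2-TZVP//B3LYP-D3(BJ)/def2-SVP in the gas phase that comes to -15.0 kcal/mol. The blind forecast of -14.0 kcal/mol for the reaction energy in electronic energy between the separate, relaxed molecules of the two sides at ωB97M-V/def2-TZVP//B3LYP-D3(BJ)/def2-SVP in the gas phase came out 1.0 kcal/mol too high, which counts as a hit.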